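`CC(=O)/[CH:1]=[S+:5]/[O-:7].CC(C)(C)[C:9]#[CH:4]`

The ring to watch has five atoms, C1, S5, O7, C4 and C9, and the drawn reaction holds all of them: `CC(=O)/[CH:1]=[S+:5]/[O-:7].CC(C)(C)[C:9]#[CH:4]>>CC(=O)[C@@H:1]1[S:5][O:7][CH:4]=[C:9]1C(C)(C)C`. The step drawn here, read from left to right, is a 1,3-dipolar cycloaddition of a sulfine (a thiocarbonyl oxide) to an alkyne. This sulfine has two forms, and this step starts from the one with the larger group on carbon across from the oxygen; its barrier and reaction energy count from that form alone. Two names are needed from here on: partner A is `CC(=O)/[CH:1]=[S+:5]/[O-:7]`, which bears C1, S5 and O7, and partner B is `[CH:4]#[C:9]C(C)(C)C`, which bears C4 and C9.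

Reading the drawing, two new bonds have to form, C1-C9 and O7-C4, and they close the ring. S5 stays joined to both C1 and O7 in the product. C1-S5 drops to a single bond, and the triple bond C9-C4 ends as the double bond of the ring. Now the groups. C1 carries the acetyl group and a hydrogen, C9 carries the tert-butyl group, and C4 carries a hydrogen, so the new carbon-carbon bond joins the two carbons that hold the substituents, and the end carbon of the alkyne goes to oxygen.

That leaves a handful of questions for anyone planning to make this ring. Does the path stop anywhere between its two ends? How far apart are the reacting atoms at the top? Which of the new bonds has come further there, which partner gives up electrons, and what does the climb cost?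

In the calculation, the path has a single stage. The optimised transition state has C1-C9 at 2.37 Å and O7-C4 at 2.03 Å at the transition state. In the finished ring the path ends with C1-C9 measuring 1.53 Å at the product end of the path and O7-C4 measuring 1.36 Å.

Distances place the atoms. For the bonding itself, by bond order is meant the Wiberg bond order in the IAO basis, by charge the IAO charge, at B3LYP-D3(BJ)/def2-SVP. Here C1-C9 has covered 30% of the way to its product bond order at the transition state, and O7-C4 has covered 32% of the way to its product bond order. Which one has come further? At the transition state, O7-C4 and C1-C9 are about equally far along. Where does that put the structure on the road from the partners to the ring? This is an early transition state. The bonds already in place carry a C1-S5 bond order of 1.31 at the transition state, a C9-C4 bond order of 2.45 and an S5-O7 bond order of 1.16.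

Which way do electrons move as the partners meet? Partner B has given up 0.09 e of charge at the transition state, and partner A has taken up 0.09 e of charge at the transition state. The frontier orbitals speak to the same question: the gap from the HOMO of partner A to the LUMO of partner B at B3LYP-D3(BJ)/def2-SVP, 8.8 eV, is larger than the gap from the HOMO of partner B to the LUMO of partner A at B3LYP-D3(BJ)/def2-SVP, 3.9 eV.

That leaves the cost. What follows is electronic energy with zero-point energy at M06-2X/def2-TZVP on geometries from B3LYP-D3(BJ)/def2-SVP in the gas phase, with each barrier counted from the complex of the two partners, wherever nothing else is named. For the climb to this transition state the calculation gives a barrier of 29.1 kcal/mol above the complex of the two partners, in electronic energy with zero-point energy at M06-2X/def2-TZVP//B3LYP-D3(BJ)/def2-SVP in the gas phase. And where does the step end? Once the ring has closed, the path arrives at a reaction energy that comes to -43.0 kcal/mol between the minima at the two ends of the path, in electronic energy with zero-point energy at M06-2X/def2-TZVP//B3LYP-D3(BJ)/def2-SVP in the gas phase.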